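Question: which bonds change in this step, how far is its barrier corrected between two kinds of energy, and what margin belongs to a further reaction of its class?

In `C[C:6](=O)[N:3](C)/[C:1](C)=[N:5]/c1cccc(F)c1>>C[C:6](=O)[N:5](c1cccc(F)c1)/[C:1](C)=[N:3]/C`, N3 bears a methyl group and an acetyl group, C1 next to it bears a methyl group, and N5 bears a phenyl ring with one fluorine at a meta position. As drawn, from left to right, this step is a 1,3-shift of an acyl group between the two nitrogens of an amidine.

The reactant is a neutral molecule with no formal charge on any atom. The acetyl group is joined to N3 through its carbonyl carbon, C6, which also carries a methyl group and the carbonyl oxygen. N3 has three single bonds: to C6, to C1 and to its methyl carbon. C1 stands between the two nitrogens, with a single bond to N3 and a double bond to N5. N5 has that double bond and one single bond to the aryl ring, and C6 and N5 are unbonded in the reactant, with N3 and C1 lying between them on the chain. The aryl ring is six-membered, and its fluorine stands meta to the ring carbon on N5.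

Four bonds change, all among these four atoms. C6-N5 forms and C6-N3 breaks. N3-C1 rises to a double bond, and C1-N5 drops to a single bond. The methyl groups on N3, C1 and C6, the carbonyl oxygen on C6 and the aryl ring on N5 all stay on the atoms that bear them in the reactant.

In the product, `C/[N:3]=[C:1](\C)[N:5]([C:6](C)=O)c1cccc(F)c1`, the acetyl group stands on N5, which now bears the aryl ring, C6 and C1 through three single bonds, and N3 now bears its methyl group and a double bond to C1.

In this class one molecule passes through the saddle point; level, geometries and harmonic frequencies: B3LYP-D3(BJ)/def2-SVP; an ideal gas, 298.15 K, 1 atm; barriers count from the reactant at its lowest located minimum. A Gibbs free energy of activation adds to the electronic barrier the changes in zero-point energy, thermal enthalpy and, times minus the temperature, entropy. 30.2 kcal/mol in electronic energy, 29.1 kcal/mol in free energy: a correction of -1.1 kcal/mol. Over 59 counted reactions of the class: a median of -1.3 kcal/mol, -2.1 kcal/mol to -0.5 kcal/mol for four in five; here it lies inside that range. For a further reaction of the class: its electronic barrier less 1.3 kcal/mol, margin 0.8 kcal/mol: enough in at least four of five counted reactions. For this reaction the median correction gives 28.9 kcal/mol, the computed barrier 29.1 kcal/mol: a gap of 0.2 kcal/mol, inside the margin.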